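`CO[C:8]([O:5][CH2:4][C:2](CC#N)=[CH2:7])=[CH2:3]`

What happens to this rearrangement when the group on C2 is changed from cyanomethyl to 4-pyridyl?

Let us start with the drawings and read them slowly. The cyanomethyl member is `CO[C:8]([O:5][CH2:4][C:2](CC#N)=[CH2:7])=[CH2:3]>>CO[C:8](=[O:5])[CH2:3][CH2:7][C:2](CC#N)=[CH2:4]`, and the 4-pyridyl member is `CO[C:8](=[CH2:3])[O:5][CH2:4][C:2](c1ccncc1)=[CH2:7]>>CO[C:8]([CH2:3][CH2:7][C:2](c1ccncc1)=[CH2:4])=[O:5]`. In both, C8 carries a methoxy group, is bonded to O5 and stands in a double bond to C3. O5 is bonded to C4, C4 is bonded to C2, and C2 stands in a double bond to C7. The varied group sits on C2, and that is the one difference between the two. In the cyanomethyl member a saturated carbon stands between C2 and the cyano group; in the 4-pyridyl member a ring carbon is bonded straight to C2. C3-C7 forms and O5-C4 breaks, giving a methyl ester. C8-O5 rises to a double bond, C4-C2 rises to a double bond, C3-C8 drops to a single bond and C2-C7 drops to a single bond. So the group sits on an atom that keeps its neighbours, right next to C4 and C7, two of the carbons that change partners.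

Before any number, what would one expect from these structures? The forecaster pictured a polarised transition state. The forecaster expected the oxygen-rich fragment to gather electron density and the allyl fragment to become electron-poor. The forecaster reasoned that the cyanomethyl group would pull against this positive character and would give no compensating delocalization. The forecaster thought that the 4-pyridyl ring would spread charge over itself (a mistake, since an allyl unit's charge lies on its end carbons and does not spread into a group on the middle carbon, C2) and would stay conjugated with the allyl pi system along the whole path. The forecaster expected the 4-pyridyl member to have the lower barrier, and it guessed a figure for the gap.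

What follows is electronic energy at ωB97M-V/def2-TZVP on geometries from B3LYP-D3(BJ)/def2-SVP in the gas phase, with each barrier counted from the reactant at its lowest located minimum, wherever nothing else is named. The blind forecast that the 4-pyridyl member would have the lower barrier holds: the barrier in electronic energy above the reactant at its lowest located minimum at ωB97M-V/def2-TZVP//B3LYP-D3(BJ)/def2-SVP in the gas phase for the cyanomethyl member, 25.1 kcal/mol, is higher than that for the 4-pyridyl member, 23.9 kcal/mol. The barrier in electronic energy above the reactant at its lowest located minimum at ωB97M-V/def2-TZVP//B3LYP-D3(BJ)/def2-SVP in the gas phase of the cyanomethyl member lies 1.2 kcal/mol above that of the 4-pyridyl member. On the size of the gap, the blind forecast of 1.5 kcal/mol for the gap by which the 4-pyridyl member would lie below the other, both barriers taken in electronic energy above the reactant at its lowest located minimum at ωB97M-V/def2-TZVP//B3LYP-D3(BJ)/def2-SVP in the gas phase, came out 0.3 kcal/mol too large, which counts as a hit.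

Now let us go to the transition states and look at the bonds around C2. The bond orders are of Wiberg's kind, in the IAO basis and the charges are IAO charges, at B3LYP-D3(BJ)/def2-SVP. C2 is bonded to C4. The bond to ask about is O5-C4, which breaks. O5-C4 at the transition state of the cyanomethyl member, 1.83 Å, is longer than that bond at the transition state of the 4-pyridyl member, 1.77 Å. How do the two reacting bonds compare in the cyanomethyl member? At the transition state of the cyanomethyl member, O5-C4 is further along than C3-C7. C2 is also bonded to C7, and C3-C7 forms there. C3-C7 at the transition state of the 4-pyridyl member, 2.33 Å, is shorter than that bond at the transition state of the cyanomethyl member, 2.41 Å.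

Where do the two transition states sit on the path? The transition state is early in both members. What of the charges on the reacting atoms? The two members are about the same in the charge on C3, the charge on O5, the charge on C4 and the charge on C7, all at the transition state. And where does the step end? The reaction energy in electronic energy between the reactant and the product, each at its lowest located minimum at ωB97M-V/def2-TZVP//B3LYP-D3(BJ)/def2-SVP in the gas phase for the 4-pyridyl member, -37.2 kcal/mol, and that for the cyanomethyl member, -36.9 kcal/mol, are about the same.

Does the barrier go along with the C3-C7 distance at the transition state in this pair?

In this pair the lower barrier in electronic energy above the reactant at its lowest located minimum at ωB97M-V/def2-TZVP//B3LYP-D3(BJ)/def2-SVP in the gas phase goes with the shorter C3-C7 distance at the transition state.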